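`Fc1cccc([C:6]#[N+:4][O-:3])c1.COC[C:7]#[CH:5]>>COC[c:7]1[c:6](-c2cccc(F)c2)[n:4][o:3][cH:5]1`

`Fc1cccc([C:6]#[N+:4][O-:3])c1.FC(F)(F)[C:7]#[CH:5]>>Fc1cccc(-[c:6]2[n:4][o:3][cH:5][c:7]2C(F)(F)F)c1`

As drawn, from left to right, either reaction is a 1,3-dipolar cycloaddition of a nitrile oxide to an alkyne.

In the methoxymethyl member the alkyne carries a methoxymethyl group on C7, and in the trifluoromethyl member it carries a trifluoromethyl group on that same atom; nothing else differs between the two drawings. Both members share the nitrile oxide, a chain of C6, N4 and O3 with a formal positive charge on N4 and a formal negative charge on O3. C6 bears a phenyl ring with a fluorine meta to the point of attachment. In both members the alkyne is terminal: C5 carries hydrogen, and C7-C5 is drawn as a triple bond. Two bonds form, C6-C7 and O3-C5, and no bond is drawn as breaking. C6-N4, a triple bond in the nitrile oxide, and C7-C5 both remain as bonds of the new ring. The changed group stands directly on a reacting atom: C7 is the alkyne carbon that gains the bond to C6. In the methoxymethyl member a methylene carbon joins C7 to the ether oxygen, which carries a methyl group; in the trifluoromethyl member C7 is joined to a carbon bearing three fluorines. Each product is a neutral isoxazole, a five-membered ring of O3, N4, C6, C7 and C5, with the fluorophenyl group on C6, the varied group on C7 and hydrogen on C5.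

No lower barrier is named where the two lie within 1.0 kcal/mol; the kind of energy and the medium stay the same throughout: electronic energy, in the gas phase; for either member a barrier is the height above the separated molecules; the geometries come from B3LYP-D3(BJ)/def2-SVP for both levels. At M06-2X/def2-TZVP, the methoxymethyl member has a barrier of 17.8 kcal/mol and the trifluoromethyl member one of 14.5 kcal/mol: the trifluoromethyl member has the lower barrier, by 3.3 kcal/mol. At ωB97M-V/def2-TZVP the barrier is 14.2 kcal/mol for the methoxymethyl member and 11.0 kcal/mol for the trifluoromethyl member; the trifluoromethyl member's is the lower by 3.2 kcal/mol. Going from M06-2X/def2-TZVP to ωB97M-V/def2-TZVP, the barrier of the methoxymethyl member moves by -3.6 kcal/mol, that of the trifluoromethyl member by -3.5 kcal/mol; the trifluoromethyl member's barrier less the methoxymethyl member's makes a gap of -3.3 kcal/mol before the change and of -3.2 kcal/mol after, a move of 0.1 kcal/mol. Across 182 counted pairs of 139 reactions in this class, a single barrier moves by a median of 3.1 kcal/mol, the gap of a pair by a median of 0.2 kcal/mol, signs left aside; eight of ten gaps stay within 0.5 kcal/mol; of the 95 pairs whose gap is called at M06-2X/def2-TZVP, the order at ωB97M-V/def2-TZVP is the same in 88, the reverse in none and too close to call in 7; this pair is among those counted. When a further pair of the class is taken up, take the gap at M06-2X/def2-TZVP as the estimate of the gap at ωB97M-V/def2-TZVP, usually to within 0.5 kcal/mol; the barriers themselves move at least twice as far: 3.1 kcal/mol in the median against 0.2 kcal/mol; how true either level is lies outside these numbers. This pair's gap moves by 0.1 kcal/mol, within the allowance of 0.5 kcal/mol; the trifluoromethyl member has the lower barrier at M06-2X/def2-TZVP and at ωB97M-V/def2-TZVP alike: the order holds.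

How often such an estimate holds was counted on some computed cases of the class; for further cases it may hold less often.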